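`CO[B:3](OC)[CH2:4]/[CH:6]=[CH:9]/C.FC[CH:7]=[O:2]`

Two methoxy groups sit on the boron B3 of `CO[B:3](OC)[CH2:4]/[CH:6]=[CH:9]/C`, and a fluoromethyl group sits on the carbonyl carbon C7 of `FC[CH:7]=[O:2]`; the product drawn is `CO[B:3](OC)[O:2][C@@H:7](CF)[C@@H:9](C)[CH:6]=[CH2:4]`. As drawn, from left to right, this step is an allylboration of an aldehyde.

What is each molecule? The boron compound is the dimethyl ester of a crotylboronic acid: B3 holds the methylene carbon C4, which stands next to the trans double bond between C6 and C9, and C9 bears a methyl group. Its partner is fluoroacetaldehyde, with C7 double-bonded to O2 and carrying one hydrogen. The product is a borate ester, in which B3 has three oxygens around it, O2 among them.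

Which single bonds are new, and which is gone? C9-C7 forms, joining the methyl-bearing alkene carbon to the carbonyl carbon. B3-O2 forms as well. C4-B3 breaks, and the product has no bond between boron and carbon.

What becomes of the double bonds? C6-C4 rises to a double bond, and a terminal vinyl group stands on C9. C9-C6 drops to a single bond, and O2-C7 drops to a single bond.

What stands at the new carbon-carbon bond? C7 bears O2, the fluoromethyl group and a hydrogen; C9 bears the methyl group, the vinyl group and a hydrogen. Both are stereocentres, each drawn with a defined configuration.

Reaction energies are differences between the separate, relaxed molecules of the two sides; the two levels differ in how the energy is computed, not in the structures: the geometries are those of B3LYP-D3(BJ)/def2-SVP; the comparison is of electronic energies in the gas phase.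

From B3LYP-D3(BJ)/def2-SVP to B3LYP-D3(BJ)/def2-TZVP this step's reaction energy goes from -47.8 kcal/mol to -41.2 kcal/mol; that is a shift of +6.6 kcal/mol.

In this class, with 98 steps counted, the median shift is +6.1 kcal/mol and eight of ten fall between +5.1 kcal/mol and +6.9 kcal/mol; this step, one of those counted, lies inside that span.

On a further step of the class, add 6.1 kcal/mol to its reaction energy at B3LYP-D3(BJ)/def2-SVP to estimate the one at B3LYP-D3(BJ)/def2-TZVP; 1.0 kcal/mol is the margin, as far as that span reaches from the median; that margin is on the change of level alone.

This step by the rule: -47.8 kcal/mol plus 6.1 kcal/mol comes to -41.7 kcal/mol, against -41.2 kcal/mol at B3LYP-D3(BJ)/def2-TZVP; the two values lie 0.5 kcal/mol apart, inside the margin.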